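The bonds to be made and broken are those of `COc1cccc(-c2cccc[c:1]2[N+:4]#[C-:7])c1>>COc1cccc(-c2cccc[c:1]2[C:7]#[N:4])c1`: C1-C7 forms and C1-N4 breaks. The step drawn here, read from left to right, is a rearrangement of an isocyanide to a nitrile.

What is the starting molecule? It is a biaryl: two benzene rings joined by one carbon-carbon single bond. One ring carries a methoxy group, the other an isocyano group, and each ring has six carbons. The molecule as a whole is neutral, with its two formal charges inside the isocyano group.

Which atoms take part? Three of them. C1 is a ring carbon that bears no hydrogen. N4 is bonded to C1 and holds the formal positive charge. C7 is the terminal carbon of the group, joined to N4 by a triple bond; it holds the formal negative charge and bears no further atom.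

What sits beside the reacting carbon? One ring neighbour of C1 is the carbon that holds the link to the methoxy-bearing ring, so the isocyano group and that link stand ortho to each other. The other ring neighbour of C1 bears a hydrogen.

Where is the methoxy group? On its ring it stands meta to the link, with one ring carbon bearing hydrogen between the two substituted carbons. The methoxy group and the biaryl link keep all their bonds in this step.

What is new in the product? C1 now bears C7 in place of N4. C7 and N4 make up a cyano group with its triple bond, N4 is its terminal atom, and both atoms have shed their formal charges.

Counted from the reactant at its lowest located minimum: electronic energies, gas phase, geometries from B3LYP-D3(BJ)/def2-SVP throughout. This step's barrier is 43.5 kcal/mol at B3LYP-D3(BJ)/def2-SVP and 38.0 kcal/mol at ωB97M-V/def2-TZVP: it moves by -5.5 kcal/mol. Of its class 192 steps are computed alike: for them that move has a median of -5.0 kcal/mol, and eight of ten lie between -5.7 kcal/mol and -4.8 kcal/mol: this step lies inside that span. What to allow for on a next step of this class computed alike: 0.7 kcal/mol around the barrier at B3LYP-D3(BJ)/def2-SVP with the class's median added, as in eight of ten or more of these steps. For this step the sum is 38.5 kcal/mol and the barrier at ωB97M-V/def2-TZVP 38.0 kcal/mol: 0.5 kcal/mol apart, within the allowance.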